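In `[H]/N=[C:5](/C)[O:8]C.C=[CH:9]N>>C[OH:8].[H]/N=[C:5](/C)[C:9](=C)N`, C5-C9 and O8-H9 have to be made, while C9-H9 and C5-O8 have to be broken. Sorted by what happens to the bonds, this step stands with steps that start from two molecules, from a public data set, recomputed at one level, in which likewise a carbon-carbon bond forms, a hydrogen-oxygen bond forms, a carbon-hydrogen bond breaks and a carbon-oxygen bond breaks. Membership goes by the changing bonds and by which of them share an atom, not by what else the molecules bear; the largest member has 10 non-hydrogen atoms. One reactant, `[H]/N=[C:5](/C)[O:8]C`, is methyl acetimidate. Its C5 is the imine carbon: it is doubly bonded to a nitrogen that carries one hydrogen, and it bears a methyl group and the methoxy oxygen O8. C5 has no hydrogen of its own, and O8 is bonded to C5 and to a methyl carbon. The partner, `C=[CH:9]N`, is vinylamine. Its C9 is the alkene carbon that carries the amino group and H9, its sole hydrogen, and it is doubly bonded to a methylene carbon. C5 and C9 are the two carbons that become joined, one from each molecule, and H9 changes partner from C9 to O8. At the saddle point, C5, C9, H9 and O8 make up a ring of four atoms. One product is methanol, `C[OH:8]`, in which O8 bears its methyl group and the former H9. The other, `[H]/N=[C:5](/C)[C:9](=C)N`, holds the new bond C5-C9: C5 now bears the imine nitrogen, the methyl group and C9, and C9 bears the amino group, the methylene carbon and C5. B3LYP-D3(BJ)/def2-SVP, gas phase, for energies, geometries and harmonic frequencies alike; in this class two molecules meet at the saddle point, and both barriers count from the separated molecules. Vibrations keep half a quantum each even at absolute zero: the zero-point energy; its change on the way to the saddle point goes into the barrier. With zero-point energy the barrier of this step reads 68.3 kcal/mol, in electronic energy 72.6 kcal/mol: they differ by the correction, -4.3 kcal/mol. 71 of this class's steps give a median correction of -3.0 kcal/mol; their middle four fifths span -4.0 kcal/mol to -2.1 kcal/mol; the step told here lies under that range. A margin of 1.0 kcal/mol around the electronic barrier less 3.0 kcal/mol took in at least four in five of these steps: keep it for a further step. Applied here the rule yields 69.6 kcal/mol, the calculation 68.3 kcal/mol; that leaves 1.3 kcal/mol, which is outside the margin. With the geometries unchanged, a better level, ωB97M-V/def2-TZVP, gives this step an electronic barrier of 82.1 kcal/mol.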